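What does a reader see at a glance in `C[C:3](=O)[C@@H:8](C)[C:2](N)=[O:7]>>C[C:3](=O)[O:7]/[C:2](N)=[CH:8]\C`? The forecaster thought of an acetyl group that wanders within one molecule from carbon to oxygen. The drawn structures say as much. In `C[C:3](=O)[C@@H:8](C)[C:2](N)=[O:7]` the acetyl carbon C3 is bonded to C8, the carbon that also bears a methyl group, a hydrogen and the amide carbon C2. In `C[C:3](=O)[O:7]/[C:2](N)=[CH:8]\C` C3 is bonded to O7. So C8-C3 breaks and C3-O7 forms. C8-C2 rises to a double bond, and C2-O7 drops to a single bond. No hydrogen moves. The four reacting atoms C3, C8, C2 and O7 form a ring of four at the transition state.

What has to be known before a barrier can be named? The forecaster reasoned that the migrating carbon carries a carbonyl of its own, and that this carbonyl could take up the incoming lone pair of the oxygen while the bond to C8 loosens. It thought that this should make the shift easier than that of a plain alkyl group. Against that, the forecaster judged the small ring to be costly and the carbon-carbon bond to be a sturdy single bond, mistakenly seeing nothing to weaken it, though the two carbonyl groups do weaken it somewhat. The forecaster thought the amide oxygen only a middling nucleophile, and it thought that C8 would get its only support from the growing conjugation with C2 and its amino group. The methyl groups were expected to help in a small way. From all this the forecaster concluded that the barrier should be high.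

Where on the path would the saddle point lie? The forecaster judged the exchange of a ketone and an amide for an ester and an amino-substituted alkene to be somewhat uphill, so it expected a central transition state. For the geometry, the forecaster expected the new carbon-oxygen contact to be the shorter of the two distances and the parting carbon-carbon contact the longer.

Now to the calculation, geometry before energy. How long are the two bonds at their ends of the path? The calculation gives a C8-C3 distance of 1.53 Å at the reactant end of the path, and for the new bond it gives a C3-O7 distance of 1.35 Å at the product end of the path. Between these ends the saddle point shows 1.72 Å for C3-O7 and 2.19 Å for C8-C3 at the transition state. Does the change come in one go or in pieces? On that the calculation says that along the path the bonds change in one stage.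

Lengths alone do not tell how far a bond has changed. A convention is needed for that: the bond orders are of Wiberg's kind, in the IAO basis and the charges are IAO charges, at B3LYP-D3(BJ)/def2-SVP. With it, the calculation finds that C3-O7 has made 47% of its change in bond order at the transition state and that C8-C3 has made 66% of its change in bond order. As a mean, the two forming and breaking bonds have made 56% of their change in bond order on average, and the calculation adds a synchronicity of 0.83 at the transition state. What of the two bonds that only change their order? The calculation gives C8-C2 with a bond order of 1.24 at the transition state and C2-O7 with a bond order of 1.22. How much charge builds up on the carbon that is left? The calculation gives C8 with a charge of -0.20 e at the reactant end of the path and then C8 with a charge of -0.32 e at the transition state.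

Only now the energies, and with them a second convention: the level is ωB97M-V/def2-TZVP//B3LYP-D3(BJ)/def2-SVP in the gas phase and the energies are given in electronic energy, unless something else is named; a barrier is counted from the minimum at the reactant end of the path. How high is the climb? The calculation gives a barrier of 60.5 kcal/mol in electronic energy above the minimum at the reactant end of the path at ωB97M-V/def2-TZVP//B3LYP-D3(BJ)/def2-SVP in the gas phase. And where does the product lie? The calculation gives a reaction energy of 18.1 kcal/mol in electronic energy between the minima at the two ends of the path at ωB97M-V/def2-TZVP//B3LYP-D3(BJ)/def2-SVP in the gas phase.

That leaves the verdicts, item by item. On the barrier: the blind forecast of 42.0 kcal/mol for the barrier in electronic energy above the minimum at the reactant end of the path at ωB97M-V/def2-TZVP//B3LYP-D3(BJ)/def2-SVP in the gas phase came out 18.5 kcal/mol too low. On the place of the saddle point: the blind forecast that the transition state would be central holds: this is a central transition state. On the forming bond: the blind forecast of 1.85 Å for C3-O7 at the transition state came out 0.13 Å too long, which counts as a hit. On the breaking bond: the forecast of 2.05 Å for C8-C3 came out 0.14 Å too short, which counts as a hit.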